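`COC(=O)C[C:2]1=[CH:7][CH2:6]O[CH2:1]1>>COC(=O)C[c:2]1[cH:7][cH:6]o[cH:1]1.[H][H]`

`Clc1ccccc1[C:2]1=[CH:7][CH2:6]O[CH2:1]1>>Clc1ccccc1-[c:2]1[cH:7][cH:6]o[cH:1]1.[H][H]`

As drawn, from left to right, either reaction is a loss of dihydrogen from a five-membered ring (a 1,4-elimination across the ring).

What stays the same in both reactions is the ring and every bond that changes in it. Each reactant is a 2,5-dihydrofuran, a ring of four carbons and one oxygen, in which C2 and C7 share the double bond and the methylene carbons C1 and C6 flank the oxygen. In the (methoxycarbonyl)methyl member and the 2-chlorophenyl member alike, the C1-H1 and H6-C6 bonds break and the new H6-H1 bond forms. Within the ring, C7-C2 drops to a single bond, C2-C1 rises to a double bond and C6-C7 rises to a double bond. The one group that is changed sits on C2. The (methoxycarbonyl)methyl member carries there a methylene carbon bearing a methyl ester. The 2-chlorophenyl member carries a benzene ring bonded directly to C2, with chlorine on the ring carbon next to that link. C2 holds no hydrogen and neither gains nor loses a bond as drawn; it is bonded to C1, which gives up H1, and C7 stands between it and C6, which gives up H6. The products are dihydrogen and a furan that keeps the group on C2.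

Each structure is the one optimised in the gas phase, with the solvent model added by a single-point calculation; all barriers here are electronic energies from one level, B3LYP-D3(BJ)/def2-SVP; a barrier means, for both members, the height above the reactant at its lowest located minimum; two barriers that lie 1.0 kcal/mol or less apart count as too close to call.

In the gas phase one finds a barrier of 51.7 kcal/mol for the (methoxycarbonyl)methyl member and of 50.4 kcal/mol for the 2-chlorophenyl member: the two lie 1.3 kcal/mol apart, and the 2-chlorophenyl member has the lower barrier.

For the (methoxycarbonyl)methyl member the barrier in a conductor-like polarizable continuum model of toluene is 51.7 kcal/mol, for the 2-chlorophenyl member it is 50.6 kcal/mol; the 2-chlorophenyl member's is the lower by 1.1 kcal/mol.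

Going from the gas phase to the conductor-like model of toluene, the barrier of the (methoxycarbonyl)methyl member moves by 0.0 kcal/mol, that of the 2-chlorophenyl member by +0.2 kcal/mol; taken as the 2-chlorophenyl member's barrier less the (methoxycarbonyl)methyl member's, the gap is -1.3 kcal/mol in the gas phase and -1.1 kcal/mol in the conductor-like model of toluene, a move of 0.2 kcal/mol.

For the 213 pairs counted in this class, which 178 reactions make up, 0.4 kcal/mol is the median size of a barrier's move and 0.1 kcal/mol that of a gap's; eight of ten gaps move by 0.1 kcal/mol or less; the order that is called in the gas phase, in 60 pairs, stands in the conductor-like model of toluene in 53, is turned round in none and is too close to call in 7; this pair is one of those counted.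

With a further pair of the class in view, the gap in the conductor-like model of toluene is estimated as the gap in the gas phase, plus or minus 0.1 kcal/mol in eight cases of ten; a single barrier is another matter: its median move, 0.4 kcal/mol, is at least twice the gap's, 0.1 kcal/mol; these numbers leave aside how near the continuum model comes to the truth.

With 0.2 kcal/mol, the move of this pair's gap lies beyond the allowance of 0.1 kcal/mol; the 2-chlorophenyl member has the lower barrier in the gas phase and in the conductor-like model of toluene alike: the order holds.

How often such an estimate holds was counted on some computed cases of the class; for further cases it may hold less often.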